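`CO[c:2]1[cH:9][cH:5]o[cH:8]1.C[CH:6]=[O:4]`

Two bonds have to be made here: C5-C6 forms between a furan carbon and the aldehyde carbon, and C8-O4 forms between the other carbon next to the ring oxygen and the aldehyde oxygen. No bond is broken outright. Inside the furan, C5-C9 drops to a single bond, C2-C8 drops to a single bond, and C9-C2 rises to a double bond, while C6-O4 drops to a single bond in the aldehyde. The whole step is `CO[c:2]1[cH:9][cH:5]o[cH:8]1.C[CH:6]=[O:4]>>CO[C:2]1=[CH:9][C@H:5]2O[C@@H:8]1[O:4][C@@H:6]2C`.

The partners are the methoxy furan `CO[c:2]1[cH:9][cH:5]o[cH:8]1` and acetaldehyde `C[CH:6]=[O:4]`. The methoxy group stands on C2, next to C8, and the methyl group of the aldehyde stands on C6. The product `CO[C:2]1=[CH:9][C@H:5]2O[C@@H:8]1[O:4][C@@H:6]2C` is bicyclic, with the old furan oxygen bridging C5 and C8. At the saddle point the reacting atoms form a ring of six atoms, and the approach is exo. The saddle point and the minima on both sides were optimised at B3LYP-D3(BJ)/def2-SVP in the gas phase; each of the other levels is a single point on those structures.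

As someone who reads such numbers to plan work, I ask two plain things. How high is the barrier at the level of the geometries, and what does each of the other levels give for the same saddle point? And where does the product lie against the separated starting materials?

A word on conventions comes before any energy: energies are given in electronic energy at B3LYP-D3(BJ)/def2-SVP in the gas phase, unless something else is named, and a barrier is counted from the separated molecules. For the climb to the saddle point the calculation gives a barrier of 24.2 kcal/mol in electronic energy above the separated molecules at B3LYP-D3(BJ)/def2-SVP in the gas phase. Next in the row stands a barrier of 28.5 kcal/mol in electronic energy above the separated molecules at B3LYP/6-31G(d)//B3LYP-D3(BJ)/def2-SVP in the gas phase. Then comes a barrier of 27.4 kcal/mol in electronic energy above the separated molecules at B3LYP-D3(BJ)/def2-TZVP//B3LYP-D3(BJ)/def2-SVP in the gas phase. After that there is a barrier of 22.7 kcal/mol in electronic energy above the separated molecules at PBE0-D3(BJ)/def2-TZVP//B3LYP-D3(BJ)/def2-SVP in the gas phase. The following single point yields a barrier of 26.3 kcal/mol in electronic energy above the separated molecules at ωB97M-V/def2-TZVP//B3LYP-D3(BJ)/def2-SVP in the gas phase. The row of barriers ends with a barrier of 28.7 kcal/mol in electronic energy above the separated molecules at ωB97X-D/def2-TZVP//B3LYP-D3(BJ)/def2-SVP in the gas phase.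

Now the product side. At the geometries' own level the computed result is a reaction energy in electronic energy between the separate, relaxed molecules of the two sides at B3LYP-D3(BJ)/def2-SVP in the gas phase that comes to 0.8 kcal/mol. Beside it stands a reaction energy in electronic energy between the separate, relaxed molecules of the two sides at B3LYP/6-31G(d)//B3LYP-D3(BJ)/def2-SVP in the gas phase that comes to 3.9 kcal/mol. Then there is a reaction energy in electronic energy between the separate, relaxed molecules of the two sides at B3LYP-D3(BJ)/def2-TZVP//B3LYP-D3(BJ)/def2-SVP in the gas phase that comes to 4.9 kcal/mol. The next entry is a reaction energy in electronic energy between the separate, relaxed molecules of the two sides at PBE0-D3(BJ)/def2-TZVP//B3LYP-D3(BJ)/def2-SVP in the gas phase that comes to -4.7 kcal/mol. It is joined by a reaction energy in electronic energy between the separate, relaxed molecules of the two sides at ωB97M-V/def2-TZVP//B3LYP-D3(BJ)/def2-SVP in the gas phase that comes to -3.6 kcal/mol. The remaining one is a reaction energy in electronic energy between the separate, relaxed molecules of the two sides at ωB97X-D/def2-TZVP//B3LYP-D3(BJ)/def2-SVP in the gas phase that comes to 0.0 kcal/mol.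

What is left are the shifts of the barrier, in the same order of levels. In electronic energy in the gas phase, the change from B3LYP-D3(BJ)/def2-SVP to B3LYP/6-31G(d)//B3LYP-D3(BJ)/def2-SVP raises the barrier, counted from the separated molecules, by 4.3 kcal/mol. In electronic energy in the gas phase, the change from B3LYP-D3(BJ)/def2-SVP to B3LYP-D3(BJ)/def2-TZVP//B3LYP-D3(BJ)/def2-SVP raises the barrier, counted from the separated molecules, by 3.2 kcal/mol. In electronic energy in the gas phase, the change from B3LYP-D3(BJ)/def2-SVP to PBE0-D3(BJ)/def2-TZVP//B3LYP-D3(BJ)/def2-SVP lowers the barrier, counted from the separated molecules, by 1.5 kcal/mol. In electronic energy in the gas phase, the change from B3LYP-D3(BJ)/def2-SVP to ωB97M-V/def2-TZVP//B3LYP-D3(BJ)/def2-SVP raises the barrier, counted from the separated molecules, by 2.0 kcal/mol. In electronic energy in the gas phase, the change from B3LYP-D3(BJ)/def2-SVP to ωB97X-D/def2-TZVP//B3LYP-D3(BJ)/def2-SVP raises the barrier, counted from the separated molecules, by 4.5 kcal/mol.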